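Two bonds have to be made in this step, and neither of the old bonds is broken outright. The reacting molecules are `O=[C:1]=[CH:6]Cl` and `CC(C)[CH:4]=[O:5]`. C6-C4 forms between the chlorine-bearing carbon and the carbonyl carbon of the second partner. C1-O5 forms between the central carbon of the chlorinated partner and the carbonyl oxygen. C6-C1 drops to a single bond. C4-O5 drops to a single bond.

What do these changes build? The drawn product `CC(C)[C@H:4]1[O:5][C:1](=O)[C@@H:6]1Cl` holds a four-membered ring of C1, C6, C4 and O5. In it, C4 carries the isopropyl group and a hydrogen, C6 carries the chlorine and a hydrogen, and C1 keeps its exocyclic oxygen as a carbonyl group.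

Where do the structures of this step come from? The saddle point and the minima on both sides were optimised at B3LYP-D3(BJ)/def2-SVP. Each other level named here is a single point on those geometries.

How high does the saddle point lie at the geometry's own level? For all that comes, barriers are counted from the separated molecules; unless something else is named they are given in electronic energy, in the gas phase, at B3LYP-D3(BJ)/def2-SVP. The saddle point carries a barrier in electronic energy above the separated molecules at B3LYP-D3(BJ)/def2-SVP in the gas phase that comes to 12.5 kcal/mol.

What do the single points give for this same saddle point? One of them yields a barrier in electronic energy above the separated molecules at PBE0-D3(BJ)/def2-SVP//B3LYP-D3(BJ)/def2-SVP in the gas phase that comes to 10.6 kcal/mol. Next comes a barrier in electronic energy above the separated molecules at ωB97X-D/def2-SVP//B3LYP-D3(BJ)/def2-SVP in the gas phase that comes to 16.3 kcal/mol. The remaining single point yields a barrier in electronic energy above the separated molecules at M06-2X/def2-TZVP//B3LYP-D3(BJ)/def2-SVP in the gas phase that comes to 17.3 kcal/mol.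

What of the whole step, from the separate molecules to the ring? The geometry's own level gives a reaction energy in electronic energy between the separate, relaxed molecules of the two sides at B3LYP-D3(BJ)/def2-SVP in the gas phase that comes to -38.1 kcal/mol. The single points on the same minima give a reaction energy in electronic energy between the separate, relaxed molecules of the two sides at PBE0-D3(BJ)/def2-SVP//B3LYP-D3(BJ)/def2-SVP in the gas phase that comes to -46.0 kcal/mol, then a reaction energy in electronic energy between the separate, relaxed molecules of the two sides at ωB97X-D/def2-SVP//B3LYP-D3(BJ)/def2-SVP in the gas phase that comes to -42.9 kcal/mol. The remaining one gives a reaction energy in electronic energy between the separate, relaxed molecules of the two sides at M06-2X/def2-TZVP//B3LYP-D3(BJ)/def2-SVP in the gas phase that comes to -37.6 kcal/mol.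

How far does each single point stand from the barrier at the level of the geometry? Taking them in the same sequence, set against B3LYP-D3(BJ)/def2-SVP, PBE0-D3(BJ)/def2-SVP//B3LYP-D3(BJ)/def2-SVP lowers the barrier, counted from the separated molecules, by 2.0 kcal/mol, both in electronic energy in the gas phase. For the next single point on these structures, set against B3LYP-D3(BJ)/def2-SVP, ωB97X-D/def2-SVP//B3LYP-D3(BJ)/def2-SVP raises the barrier, counted from the separated molecules, by 3.7 kcal/mol, both in electronic energy in the gas phase. And for the remaining one, set against B3LYP-D3(BJ)/def2-SVP, M06-2X/def2-TZVP//B3LYP-D3(BJ)/def2-SVP raises the barrier, counted from the separated molecules, by 4.8 kcal/mol, both in electronic energy in the gas phase.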